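Which bonds change in `CS[CH:4]=[C:7]=O.CS[CH:2]=[C:9]=O>>CS[C@@H:4]1[C:7](=O)[C@H:2](SC)[C:9]1=O`, and what barrier does the calculation give for this step and for others of its class? C4-C9 forms and C7-C2 forms, while C4-C7 and C2-C9 each drop to a single bond. As drawn, from left to right, this step is a [2+2] cycloaddition of two ketenes to a cyclobutane-1,3-dione. The two reactants are one compound, drawn twice. In one molecule, C4 carries a hydrogen and a methylsulfanyl group, whose sulfur links a methyl group to that carbon; C4 is doubly bonded to C7, and C7 is doubly bonded to oxygen. In the other molecule, C2 carries the same hydrogen and methylsulfanyl group, and C9 is the carbon that bears the oxygen. Each new bond joins a sulfur-bearing carbon of one molecule to the oxygen-bearing carbon of the other. The product has a four-membered carbon ring in which C4 and C2 alternate with C7 and C9. There, C7 and C9 are ketone carbons, and C4 and C2 are stereocentres, each with a hydrogen and a methylsulfanyl group, drawn with a defined configuration. The geometries come from B3LYP-D3(BJ)/def2-SVP; the barriers, electronic energies in the gas phase, count from the separated molecules. This step's barrier reads 12.5 kcal/mol at B3LYP-D3(BJ)/def2-SVP and 15.6 kcal/mol at B3LYP-D3(BJ)/def2-TZVP, a move by +3.1 kcal/mol. The median move among 51 steps of its class computed alike is +3.1 kcal/mol; the middle eight tenths reach from +2.2 kcal/mol to +4.0 kcal/mol: this step lies inside that span. On a next step computed alike the B3LYP-D3(BJ)/def2-SVP barrier and the class's median together estimate the barrier that B3LYP-D3(BJ)/def2-TZVP would give, allowance 0.9 kcal/mol: in eight of ten cases or more a counted step stayed within the allowance. Before anything is added, this step's two barriers stand 3.1 kcal/mol apart; after the median is added the sum, 15.6 kcal/mol, stands 0.0 kcal/mol away, within the allowance. The 51 steps counted include this step.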